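`N#Cc1ccc([N:7]=[N+:4]=[N-:3])cc1.N#C/[CH:9]=[CH:8]\C#N`

Let us begin with what sits on the reacting atoms. N7, at one end of the azide, carries a benzene ring with a cyano group para to it. N4 stands in the middle of the azide with the formal positive charge, and the terminal N3 bears the formal negative charge and has no substituent. On the other partner, C8 and C9 each carry one cyano group and one hydrogen, and the two cyano groups stand cis across the double bond. We write the step on the board: `N#Cc1ccc([N:7]=[N+:4]=[N-:3])cc1.N#C/[CH:9]=[CH:8]\C#N>>N#Cc1ccc([N:7]2[N:4]=[N:3][C@H:8](C#N)[C@@H:9]2C#N)cc1`.

As drawn, from left to right, this step is a 1,3-dipolar cycloaddition of an azide to an alkene.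

Two bonds form, N7-C9 and N3-C8, and we find N7, N4, N3, C8 and C9 joined in the ring of the drawn product, which has no formal charges left. C9-C8 drops to a single bond, and so does N7-N4. At the saddle point the reacting atoms form a ring of five atoms.

We take our geometries from B3LYP-D3(BJ)/def2-SVP: the saddle point and the minima on both sides are optimised there, and each other level is a single point on those structures. So we have questions to put. How high is the barrier at the geometry's own level? What does B3LYP-D3(BJ)/6-31G(d) give, and what does B3LYP-D3(BJ)/def2-TZVP give? How far does each stand from the geometry's own level?

The level is B3LYP-D3(BJ)/def2-SVP in the gas phase, the energies are given in electronic energy and a barrier is counted from the separated molecules, unless something else is named. The saddle point carries a 15.1 kcal/mol barrier above the separated molecules, in electronic energy at B3LYP-D3(BJ)/def2-SVP in the gas phase. Next on the board we write a 13.5 kcal/mol barrier above the separated molecules, in electronic energy at B3LYP-D3(BJ)/6-31G(d)//B3LYP-D3(BJ)/def2-SVP in the gas phase. The third entry is an 18.8 kcal/mol barrier above the separated molecules, in electronic energy at B3LYP-D3(BJ)/def2-TZVP//B3LYP-D3(BJ)/def2-SVP in the gas phase.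

Now we turn to the two ends of the path, the product set against the reactants. For the step as a whole the calculation gives a reaction energy that comes to -14.5 kcal/mol between the separate, relaxed molecules of the two sides, in electronic energy at B3LYP-D3(BJ)/def2-SVP in the gas phase. Beside it we write a reaction energy that comes to -15.7 kcal/mol between the separate, relaxed molecules of the two sides, in electronic energy at B3LYP-D3(BJ)/6-31G(d)//B3LYP-D3(BJ)/def2-SVP in the gas phase. The third entry here is a reaction energy that comes to -8.4 kcal/mol between the separate, relaxed molecules of the two sides, in electronic energy at B3LYP-D3(BJ)/def2-TZVP//B3LYP-D3(BJ)/def2-SVP in the gas phase.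

Back at the saddle point, what separates the barriers, level by level? Set against B3LYP-D3(BJ)/def2-SVP, B3LYP-D3(BJ)/6-31G(d)//B3LYP-D3(BJ)/def2-SVP lowers the barrier, counted from the separated molecules, by 1.6 kcal/mol; both barriers are in electronic energy in the gas phase. And for the third level, set against B3LYP-D3(BJ)/def2-SVP, B3LYP-D3(BJ)/def2-TZVP//B3LYP-D3(BJ)/def2-SVP raises the barrier, counted from the separated molecules, by 3.7 kcal/mol; both barriers are in electronic energy in the gas phase. Outside that comparison, ωB97M-V/def2-TZVP, which benchmarks usually find more accurate, gives this step a barrier of 19.8 kcal/mol and a reaction energy of -19.4 kcal/mol on the same geometries.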